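The ring comes first. I want the atoms in which the bonds change, and the step as drawn hands them to me: `C[C:6](C)([C:1]#[CH:5])[O:7][S@@:4](=O)c1cc(F)cc(F)c1>>C[C:6](C)=[C:1]=[CH:5][S:4](=O)(c1cc(F)cc(F)c1)=[O:7]`. The step drawn here, read from left to right, is a [2,3] rearrangement of a propargyl sulfinate to an allenyl sulfone. At the saddle point the reacting atoms form a ring of five: S4, O7, C6, C1 and C5.

I walk round it. C6 carries two methyl groups, the alkyne carbon C1 and O7. O7 is joined to S4. S4 also holds a second oxygen and a benzene ring with two fluorines. C5 is the terminal alkyne carbon, with its one hydrogen. On the right, S4 is bonded to C5, and C6 has lost O7. So C5-S4 forms and C6-O7 breaks. C1-C6 is single on the left and double on the right. O7-S4 is single on the left and double on the right. C5-C1 is triple on the left and double on the right.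

That much I can read off. The energies I cannot. How high is the barrier at the level of the geometry? What does each other level give for this saddle point? How far does each of those numbers lie from the first one? What is the reaction energy at each level?

The saddle point and the minima on both sides were optimised at B3LYP-D3(BJ)/def2-SVP. Every other level here is a single point on those geometries. For the energies, the level is B3LYP-D3(BJ)/def2-SVP in the gas phase, the energies are given in electronic energy and a barrier is counted from the reactant at its lowest located minimum, unless something else is named.

I begin with the geometry's own level, and the calculation gives a barrier of 29.9 kcal/mol at B3LYP-D3(BJ)/def2-SVP in the gas phase, in electronic energy, above the reactant at its lowest located minimum. Now the other levels, one name after another. The first single point carries a barrier of 28.7 kcal/mol at B3LYP/6-31G(d)//B3LYP-D3(BJ)/def2-SVP in the gas phase, in electronic energy, above the reactant at its lowest located minimum. The next name comes with two basis sets, and I take them in turn. With the first I get a barrier of 36.0 kcal/mol at M06-2X/6-31G(d)//B3LYP-D3(BJ)/def2-SVP in the gas phase, in electronic energy, above the reactant at its lowest located minimum. With the second I get a barrier of 36.2 kcal/mol at M06-2X/6-311+G(d,p)//B3LYP-D3(BJ)/def2-SVP in the gas phase, in electronic energy, above the reactant at its lowest located minimum. The remaining name brings a barrier of 30.5 kcal/mol at ωB97M-V/def2-TZVP//B3LYP-D3(BJ)/def2-SVP in the gas phase, in electronic energy, above the reactant at its lowest located minimum.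

Now the reaction energies, in the same order. My starting point is a reaction energy of -1.7 kcal/mol at B3LYP-D3(BJ)/def2-SVP in the gas phase, in electronic energy, between the reactant and the product, each at its lowest located minimum. The first single point carries a reaction energy of -4.3 kcal/mol at B3LYP/6-31G(d)//B3LYP-D3(BJ)/def2-SVP in the gas phase, in electronic energy, between the reactant and the product, each at its lowest located minimum. Next I write down a reaction energy of -1.6 kcal/mol at M06-2X/6-31G(d)//B3LYP-D3(BJ)/def2-SVP in the gas phase, in electronic energy, between the reactant and the product, each at its lowest located minimum. Beside it goes a reaction energy of 1.2 kcal/mol at M06-2X/6-311+G(d,p)//B3LYP-D3(BJ)/def2-SVP in the gas phase, in electronic energy, between the reactant and the product, each at its lowest located minimum. The remaining name brings a reaction energy of -12.7 kcal/mol at ωB97M-V/def2-TZVP//B3LYP-D3(BJ)/def2-SVP in the gas phase, in electronic energy, between the reactant and the product, each at its lowest located minimum.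

Now I set each barrier against the geometry's own level, keeping the order. I start with the first single point: from B3LYP-D3(BJ)/def2-SVP to B3LYP/6-31G(d)//B3LYP-D3(BJ)/def2-SVP the barrier, counted from the reactant at its lowest located minimum, falls by 1.2 kcal/mol; both barriers are in electronic energy in the gas phase. I take the next name with its first basis set: from B3LYP-D3(BJ)/def2-SVP to M06-2X/6-31G(d)//B3LYP-D3(BJ)/def2-SVP the barrier, counted from the reactant at its lowest located minimum, rises by 6.1 kcal/mol; both barriers are in electronic energy in the gas phase. I keep the name and take its second basis set: from B3LYP-D3(BJ)/def2-SVP to M06-2X/6-311+G(d,p)//B3LYP-D3(BJ)/def2-SVP the barrier, counted from the reactant at its lowest located minimum, rises by 6.3 kcal/mol; both barriers are in electronic energy in the gas phase. One name remains: from B3LYP-D3(BJ)/def2-SVP to ωB97M-V/def2-TZVP//B3LYP-D3(BJ)/def2-SVP the barrier, counted from the reactant at its lowest located minimum, moves by 0.6 kcal/mol: the two values count as about the same; both barriers are in electronic energy in the gas phase.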